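`Clc1ccc([N:1]=[N+:9]=[N-:5])cc1.CS[C:6]#[CH:8]`

Bonds to make: N1-C8 and N5-C6. The drawing marks none as breaking, and both new links join the ends of the nitrogen chain to the two carbons of the triple bond. As drawn, the reaction is `Clc1ccc([N:1]=[N+:9]=[N-:5])cc1.CS[C:6]#[CH:8]>>CS[c:6]1[n:5][n:9][n:1](-c2ccc(Cl)cc2)[cH:8]1`. The step drawn here, read from left to right, is a 1,3-dipolar cycloaddition of an azide to an alkyne.

Now the partners one at a time. The azide is `Clc1ccc([N:1]=[N+:9]=[N-:5])cc1`. N1 carries the chlorophenyl ring, with the chlorine para to it, and is bonded to N9, the central nitrogen with the formal plus charge. N9 is bonded in turn to N5, the terminal nitrogen with the formal minus charge. The alkyne is `CS[C:6]#[CH:8]`. C6 carries the sulfur with its methyl group, and C8 carries the one hydrogen, with C8-C6 as the triple bond between them. Reading the labels across the arrow, N1 bonds to the hydrogen-bearing C8 and N5 bonds to the sulfur-bearing C6. The product is `CS[c:6]1[cH:8][n:1](-c2ccc(Cl)cc2)[n:9][n:5]1`. It holds a five-membered ring of three nitrogens and two carbons, with the chlorophenyl ring on one nitrogen and the methylsulfanyl group on one carbon. N9-N5 and C8-C6 both end up inside that ring.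

The setting, unless another is named: electronic energy, B3LYP-D3(BJ)/def2-SVP, the gas phase, with a barrier measured from the complex of the two partners. Bond orders are Wiberg bond orders in the IAO basis.

Look at N1 with C8 and N5 with C6: the point at 26% of the stretch of the path in which the bonds change has an electronic energy at B3LYP-D3(BJ)/def2-SVP in the gas phase of 20.9 kcal/mol above the complex of the two partners, with 2.20 Å for N1-C8 (bond order 0.23), 2.29 Å for N5-C6 (0.22).

Where does the transition state lie? The transition state lies at 31% of the stretch of the path in which the bonds change. How high does it stand? The climb to it comes out as a 21.3 kcal/mol barrier at B3LYP-D3(BJ)/def2-SVP in the gas phase, in electronic energy, above the complex of the two partners. Right beside that figure goes a 24.3 kcal/mol barrier at ωB97M-V/def2-TZVP//B3LYP-D3(BJ)/def2-SVP in the gas phase, in electronic energy, above the complex of the two partners. Is that position early or late? Early or late is judged here by the bond orders: on average the two forming bonds have come 23% of their way at the transition state (early under 40%, late over 60%), which makes it early; the place on the way, in per cent of the stretch, is a second measure.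

Do N1-C8 and N5-C6 change together or one after the other? Along the path N1-C8 and N5-C6 change together. Which of the two has come further at the transition state? At the transition state, N1-C8 and N5-C6 are about equally far along. And where does each reach the midpoint of its change? N1-C8 reaches half of its change at 55% of the stretch of the path in which the bonds change, and N5-C6 reaches half of its change at 57% of that stretch. The path has a single stage.

Next look at N1, C8, N5 and C6: the point at 50% of the stretch of the path in which the bonds change has an electronic energy at B3LYP-D3(BJ)/def2-SVP in the gas phase of 16.1 kcal/mol above the complex of the two partners, with 1.96 Å for N1-C8 (bond order 0.54), 2.00 Å for N5-C6 (0.55).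

The path goes on beyond the point at 50% of that stretch: the energy there is still 77.4 kcal/mol above the minimum at the product end of the path. The step as a whole carries a -61.3 kcal/mol reaction energy at B3LYP-D3(BJ)/def2-SVP in the gas phase, in electronic energy, between the minima at the two ends of the path.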